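In `Fc1ccc([C@H:6]2[CH2:7][C:1](C(F)(F)F)=[N:5]2)cc1>>Fc1ccc(/[CH:6]=[N:5]\[C:1](C(F)(F)F)=[CH2:7])cc1`, the trifluoromethyl group stands on C1, and C1 is joined to N5 by a double bond. C7, the other ring neighbour of C1, is a methylene carbon that carries two hydrogens and links C1 to C6. C6 carries one hydrogen and a para-fluorophenyl group, a benzene ring with its fluorine opposite the point of attachment, and C6 is the one stereocentre of the molecule as drawn. N5 bears no substituent: its two neighbours are C1 and C6. The reactant is a four-membered ring of three carbon atoms and one nitrogen atom, and its one ring double bond joins carbon to nitrogen. The reaction opens this ring at a single place: C7-C6 breaks, and no ring but the benzene ring remains in the product, otherwise an open chain. No bond forms between atoms that were apart in the reactant; the other changes are changes of bond order along the chain. C1-N5 drops to a single bond. N5-C6 rises to a double bond, drawn in the (Z) form, with C6 now a carbon bearing one hydrogen and the aryl group. C7-C1 rises to a double bond, and C7 becomes a terminal methylene end.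

A card (the numbers of one class's reactions, counted together) of this reaction's class rests on 40 reactions that we have computed ourselves; each is, as drawn, a four-electron ring opening of a 1-azetine; these reactions all start from a 1-azetine with a trifluoromethyl group at position 2 and a group at position 4; the card takes, of each reaction, the path that forms the new carbon-nitrogen double bond in the (Z) form. Energies are electronic energies at ωB97M-V/def2-TZVP//B3LYP-D3(BJ)/def2-SVP in the gas phase; a barrier counts from the minimum at the reactant end of the path. The card's barriers have a median of 39.2 kcal/mol; eight of ten lie between 36.0 kcal/mol and 41.2 kcal/mol. As an estimate for a member left out, the median of the others has a mean absolute error of 1.6 kcal/mol; for 72% of the members it lies within two kcal/mol. The other members' median gives this reaction 39.2 kcal/mol. This reaction's own calculation finds a barrier of 39.2 kcal/mol. Against the card's middle eight tenths this barrier lies inside the span. The estimate meets the calculated barrier to the tenth; the card's mean error is 1.6 kcal/mol. At the saddle point, C7-C6 spans 2.13 Å to 2.16 Å over the card's middle eight tenths, is estimated at 2.15 Å and calculated at 2.16 Å.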